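`[CH2:8]=[NH+:5][CH2-:2].C[C:3](C)=[CH:7]CC#N>>C[C:3]1(C)[CH2:8][NH:5][CH2:2][C@@H:7]1CC#N`

`[CH2:8]=[NH+:5][CH2-:2].C[C:3](C)=[CH:7]C(F)(F)F>>C[C:3]1(C)[CH2:8][NH:5][CH2:2][C@@H:7]1C(F)(F)F`

The pair shown is made of two reactions of a single class: from left to right as drawn, a 1,3-dipolar cycloaddition of an azomethine ylide to an alkene each time.

Same in both: the left-hand side holds the azomethine ylide, with N5 between its two carbon ends C8 and C2, drawn with a double bond C8-N5, a single bond N5-C2, a plus charge on N5 and a minus charge on C2. Beside it stands an alkene with the double bond C3-C7; C3 carries two methyl groups, C7 one hydrogen and one further group. Each right-hand side is one neutral molecule, a five-membered ring of one nitrogen and four carbons. Read around the ring, the atoms run C3, C8, N5, C2, C7. Two bonds form: C8-C3 and C2-C7. C8-N5 drops to a single bond, C3-C7 drops to a single bond, and both formal charges are gone.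

The one change between the members is the group on C7. In the cyanomethyl member a methylene carbon is bonded to C7 and carries the cyano group, which stands one carbon away from C7. In the trifluoromethyl member the carbon bonded to C7 carries three fluorines. On both sides of each reaction the group sits right on C7, an atom whose bonds change: an alkene carbon on the left, a ring carbon holding the new bond C2-C7 on the right.

The structures of reactants and products were optimised once, in the gas phase, and both media use them; both reaction energies are defined alike: the difference between the separate, relaxed molecules of the two sides, with the left-hand side subtracted; only the medium changes; the reaction energies stay electronic and at B3LYP-D3(BJ)/def2-SVP; lower means more negative or less positive, and a lower member is named only where the two differ by more than 1.0 kcal/mol.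

The cyanomethyl member's reaction energy in the gas phase amounts to -65.0 kcal/mol, the trifluoromethyl member's to -66.6 kcal/mol: a difference of 1.6 kcal/mol, and the trifluoromethyl member lies lower.

In a conductor-like polarizable continuum model of acetonitrile, -62.5 kcal/mol is computed as the reaction energy of the cyanomethyl member, -63.3 kcal/mol as that of the trifluoromethyl member: a difference of 0.8 kcal/mol, too close to call.

The difference, the trifluoromethyl member's reaction energy less the cyanomethyl member's, is what a formal exchange would cost or give: the trifluoromethyl member's reaction forwards together with the cyanomethyl member's backwards.

The cyanomethyl member's reaction energy shifts by +2.5 kcal/mol between the gas phase and the conductor-like model of acetonitrile; the trifluoromethyl member's shifts by +3.3 kcal/mol; with its sign, the difference is -1.6 kcal/mol before and -0.8 kcal/mol after the change, 0.8 kcal/mol apart.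

For this class the count runs over 381 pairs, which draw on 354 reactions: the median sizes are 4.3 kcal/mol for the shift of a reaction energy and 0.5 kcal/mol for the change of a difference; in eight pairs out of ten the change stays at 1.0 kcal/mol or less; a lower member can be named in the gas phase in 298 pairs: in the conductor-like model of acetonitrile the same member is lower in 280, the other in none, and the call is too close in 18; this pair is part of that count.

On a further pair from this class, estimate the difference in the conductor-like model of acetonitrile by the one in the gas phase; eight times out of ten the two lie within 1.0 kcal/mol; the ranking is kept in 280 of 298 ranked pairs; one reaction energy alone shifts by 4.3 kcal/mol in the median, at least double the 0.5 kcal/mol of a difference; agreement between the two settings is counted; the accuracy of the continuum model is a separate matter.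

The rule, applied to this pair, misses by 0.8 kcal/mol, within the 1.0 kcal/mol allowed; in the gas phase the lower reaction energy belongs to the trifluoromethyl member; in the conductor-like model of acetonitrile the call is too close.

How often such an estimate holds was counted on some computed cases of the class; for further cases it may hold less often.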